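The chloro member is drawn as `O=c1o[cH:9][cH:6][cH:8][cH:5]1.N#C/[CH:3]=[CH:2]/Cl>>N#C[C@H:3]1[C@@H:5]2C(=O)O[C@@H:9]([CH:6]=[CH:8]2)[C@@H:2]1Cl`, and the methoxy member as `O=c1o[cH:9][cH:6][cH:8][cH:5]1.CO/[CH:2]=[CH:3]/C#N>>CO[C@@H:2]1[C@@H:9]2OC(=O)[C@@H:5]([CH:8]=[CH:6]2)[C@H:3]1C#N`. As drawn, from left to right, either reaction is a Diels-Alder reaction of a 2-pyrone with an alkene.

The pyrone is the same molecule in both reactions: a six-membered ring of five carbon atoms and one oxygen atom. Its carbonyl carbon stands between the ring oxygen and C5, and the other ring carbons run C5, C8, C6, C9, with C9 bonded to the ring oxygen. It is drawn with double bonds at C5-C8 and C6-C9. The alkene partner in each reaction has a double bond between C3 and C2, and C3 carries a cyano group. Two bonds form in each reaction, C5-C3 and C9-C2, and no bond breaks. C3-C2, C5-C8 and C6-C9 each drop to a single bond, and C8-C6 rises to a double bond. The one group that is changed stands on C2, an atom that gains a bond: the chloro member has a chlorine atom there, and the methoxy member has a methoxy group attached through its oxygen. Each product is a bicyclic ester with C5 and C9 as bridgeheads. Three bridges of two atoms each join them: the carbonyl carbon with the ring oxygen, C8 with C6, and C3 with C2.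

Two barriers that lie 1.0 kcal/mol or less apart count as too close to call; all barriers here are electronic energies in the gas phase; the zero of both barriers is the separated molecules; each structure is the one optimised at B3LYP-D3(BJ)/def2-SVP, whatever the level of its energy. The chloro member comes to a barrier of 19.0 kcal/mol at B3LYP-D3(BJ)/def2-SVP, the methoxy member to one of 23.1 kcal/mol; the chloro member's is the lower by 4.1 kcal/mol. At B3LYP-D3(BJ)/def2-TZVP one finds a barrier of 22.9 kcal/mol for the chloro member and of 27.5 kcal/mol for the methoxy member: the two lie 4.6 kcal/mol apart, and the chloro member has the lower barrier. Between B3LYP-D3(BJ)/def2-SVP and B3LYP-D3(BJ)/def2-TZVP the two barriers move by +3.9 kcal/mol (the chloro member) and +4.4 kcal/mol (the methoxy member): the gap (the methoxy member's barrier less the chloro member's) goes from +4.1 kcal/mol to +4.6 kcal/mol and so moves by 0.5 kcal/mol. Across 183 counted pairs of 132 reactions in this class, the same change of level moves a barrier by 4.0 kcal/mol in the median and a pair's gap by 0.4 kcal/mol, sizes without sign; eight of ten gaps move by 0.9 kcal/mol or less; of the 132 pairs whose gap is called at B3LYP-D3(BJ)/def2-SVP, the order at B3LYP-D3(BJ)/def2-TZVP is the same in 119, the reverse in 1 and too close to call in 12; this pair is one of those counted. When a further pair of the class is taken up, the estimate of the gap at B3LYP-D3(BJ)/def2-TZVP is the gap at B3LYP-D3(BJ)/def2-SVP, to within 0.9 kcal/mol in eight cases of ten; against a gap's 0.4 kcal/mol, a barrier's own median move is 4.0 kcal/mol: twice as much or more; these numbers are on the change of level alone, not on how true either level is. This pair's gap moves by 0.5 kcal/mol, within the allowance of 0.9 kcal/mol; the order of the two holds, with the chloro member the lower at B3LYP-D3(BJ)/def2-SVP as at B3LYP-D3(BJ)/def2-TZVP.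

How often such an estimate holds was counted on some computed cases of the class; for further cases it may hold less often.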